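I begin with the drawing: `CS[C:7](=[S:9])[O:4][CH2:2]/[CH:1]=[CH:6]/OC(C)=O>>CS[C:7]([S:9][C@@H:6](OC(C)=O)[CH:1]=[CH2:2])=[O:4]`. C7 carries a methylthio group, a double bond to S9 and a single bond to O4. O4 sits on the methylene carbon C2. C2 is joined to C1, and C1 is double-bonded to C6. C6 carries the acetoxy group, and that group stays on C6 in the product.

As drawn, from left to right, this step is a [3,3] rearrangement of an O-allylic thiono compound to the S-allylic thiolo compound, drawn as one step.

Now I list the changes. S9-C6 forms. O4-C2 breaks. C7-O4 rises to a double bond, and S9-C7 drops to a single bond. C2-C1 rises to a double bond, and C1-C6 drops to a single bond. I have my questions. How long are the two reacting bonds at the saddle point? Which of them has come further? Does O4 take up charge as it parts from C2? How high is the climb?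

I go to the saddle point. The six reacting atoms lie in a boat. The optimised structure has lengths of 2.65 Å for S9-C6 and 2.01 Å for O4-C2 at the transition state. Next I need a scale for progress: bond orders are Wiberg bond orders in the IAO basis and charges are IAO charges. I read an S9-C6 bond order of 0.26 at the transition state beside an O4-C2 bond order of 0.33. S9-C6 stands at 28% of its change in bond order, and O4-C2 stands at 63% of its change in bond order. Along the path S9-C6 lags behind O4-C2. Around C7 I find a C7-O4 bond order of 1.49 at the transition state and an S9-C7 bond order of 1.33.

Now the charge question. The calculation has O4 with a charge of -0.30 e at the reactant end of the path, and then O4 with a charge of -0.40 e at the transition state.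

Where between reactant and product does this structure lie? The saddle point is central. How many stages are there? The path has a single stage.

Now the energy. Unless something else is named, barriers are counted from the minimum at the reactant end of the path and given in electronic energy, in the gas phase, at B3LYP-D3(BJ)/def2-SVP. The climb comes out as a barrier that comes to 23.2 kcal/mol in electronic energy above the minimum at the reactant end of the path at B3LYP-D3(BJ)/def2-SVP in the gas phase. I close the step with a reaction energy of -5.7 kcal/mol in electronic energy between the minima at the two ends of the path at B3LYP-D3(BJ)/def2-SVP in the gas phase.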